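Look at what sits on the reacting atoms in `[CH:1]#[N+:5][CH2-:8].CCOC(=O)[CH:3]=[C:6](C)C>>CCOC(=O)[C@H:3]1[CH2:8][N:5]=[CH:1][C:6]1(C)C`. C6 carries two methyl groups. C3 carries one hydrogen and the ethyl ester group. On the other partner, C1 holds one hydrogen and is triply bonded to the positively charged N5, while C8 is a methylene end with the formal negative charge. Two bonds must form: C1-C6 and C8-C3. C6-C3 drops to a single bond, and C1-N5 drops to a double bond. So the carbon with the two methyl groups ends up joined to C1, and the carbon with the ester group ends up joined to C8.

The step drawn here, read from left to right, is a 1,3-dipolar cycloaddition of a nitrile ylide to an alkene.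

Anyone planning around this step asks how high the barrier is. Behind that stand smaller questions. Which kind of energy is meant? Counted from where? How far apart do the answers lie?

What follows is electronic energy at ωB97M-V/def2-TZVP on geometries from B3LYP-D3(BJ)/def2-SVP in the gas phase, with each barrier counted from the separated molecules, wherever nothing else is named. On that footing, the step has a 4.9 kcal/mol barrier at ωB97M-V/def2-TZVP//B3LYP-D3(BJ)/def2-SVP in the gas phase, in electronic energy, above the separated molecules. This is the bare number, with nothing added for the motion of the atoms.

Now the layers go on, one at a time. With zero-point energy included, the step has a 6.3 kcal/mol barrier at ωB97M-V/def2-TZVP//B3LYP-D3(BJ)/def2-SVP in the gas phase, in electronic energy with zero-point energy, above the separated molecules. Enthalpy is the next layer, and the calculation places the step at a 5.6 kcal/mol barrier at ωB97M-V/def2-TZVP//B3LYP-D3(BJ)/def2-SVP in the gas phase, in enthalpy, above the separated molecules. The enthalpy of activation is the heat content of the saddle point minus the heat content of the starting molecules. The barrier, counted from the separated molecules, moves by 0.7 kcal/mol when enthalpy takes the place of electronic energy at B3LYP-D3(BJ)/def2-SVP in the gas phase: the two values count as about the same.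

Free energy is the next layer, and here the step stands at an 18.8 kcal/mol barrier at ωB97M-V/def2-TZVP//B3LYP-D3(BJ)/def2-SVP in the gas phase, in free energy (harmonic, 1 atm), above the separated molecules. The barrier, counted from the separated molecules, rises by 13.9 kcal/mol when free energy (harmonic, 1 atm) takes the place of electronic energy at B3LYP-D3(BJ)/def2-SVP in the gas phase. The low modes can be handled another way, which gives a 19.0 kcal/mol barrier at ωB97M-V/def2-TZVP//B3LYP-D3(BJ)/def2-SVP in the gas phase, in free energy (low modes after Grimme, 1 atm), above the separated molecules. Then there is the standard state. Changing it brings a 16.9 kcal/mol barrier at ωB97M-V/def2-TZVP//B3LYP-D3(BJ)/def2-SVP in the gas phase, in free energy (harmonic, 1 M), above the separated molecules. With both changes made, the step carries a 17.1 kcal/mol barrier at ωB97M-V/def2-TZVP//B3LYP-D3(BJ)/def2-SVP in the gas phase, in free energy (low modes after Grimme, 1 M), above the separated molecules.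

All of these count from the separated molecules. Two partners that meet can also sit together before they react, and the count can begin there. From there, the step has a 9.8 kcal/mol barrier at ωB97M-V/def2-TZVP//B3LYP-D3(BJ)/def2-SVP in the gas phase, in electronic energy, above the complex of the two partners. In free energy, the same start gives a 13.6 kcal/mol barrier at ωB97M-V/def2-TZVP//B3LYP-D3(BJ)/def2-SVP in the gas phase, in free energy (harmonic, 1 atm), above the complex of the two partners.

Now the gap between the two zeros. Counted from the complex of the two partners the barrier in electronic energy at B3LYP-D3(BJ)/def2-SVP in the gas phase is 6.4 kcal/mol higher than counted from the separated molecules. The depth of the complex is no sharp number here: in a double-zeta basis close partners borrow each other's basis functions, and that lowers both the complex and the transition state by a few kcal/mol against the separated molecules.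

Last comes where the step leads. The partners end as a ring of five atoms, `CCOC(=O)[C@H:3]1[CH2:8][N:5]=[CH:1][C:6]1(C)C`, with the two methyl groups on C6 and the ester group on C3. The step has a reaction energy of -59.5 kcal/mol at B3LYP-D3(BJ)/def2-SVP in the gas phase, in electronic energy, between the minima at the two ends of the path. The path shows a reaction energy of -68.6 kcal/mol at ωB97M-V/def2-TZVP//B3LYP-D3(BJ)/def2-SVP in the gas phase, in electronic energy, between the minima at the two ends of the path.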